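`CC[CH2:1][S:4][S@:3](C(C)(C)C)=[O:8]`

Start with the bonds to be made and broken, H1-O8, H1-C1 and S4-S3, and read them off the reaction as drawn: `CC[CH2:1][S:4][S@:3](C(C)(C)C)=[O:8]>>CC[CH:1]=[S:4].CC(C)(C)[S:3][OH:8]`.

As drawn, from left to right, this step is a syn elimination of a thiosulfinate over five centres, giving a thiocarbonyl compound and a sulfenic acid.

What do you have on the left? The reactant `CC[CH2:1][S:4][S@@:3](=[O:8])C(C)(C)C` is one molecule with two sulfur atoms joined to each other, S3 and S4. S4 carries the propyl group through C1, and S3 carries a tert-butyl group and the oxygen O8, drawn with a double bond. S3 is the stereocentre of this molecule. C1 bears H1, a further hydrogen and an ethyl group.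

What happens to H1? It passes from C1 to O8: H1-O8 forms and H1-C1 breaks. Where does the molecule come apart? At S4-S3, which breaks, and you have two molecules on the right. C1-S4 rises to a double bond in the thiocarbonyl compound `CC[CH:1]=[S:4]`. S3-O8 drops to a single bond in the sulfenic acid `CC(C)(C)[S:3][OH:8]`, where S3 bears the tert-butyl group and O8 bears the former H1. At the saddle point the reacting atoms C1, H1, O8, S3 and S4 form a ring of five atoms.

The zero of every barrier is the reactant at its lowest located minimum; the geometries are those optimised in the gas phase, and a solvent model enters by single-point energies on them; all barriers rest on electronic energies from B3LYP-D3(BJ)/def2-SVP. This step has a barrier of 17.6 kcal/mol in the gas phase and one of 18.7 kcal/mol in a conductor-like polarizable continuum model of acetonitrile: a change of +1.1 kcal/mol. Across the 89 steps counted in this class, the barrier shifts by a median of +0.9 kcal/mol, in eight of ten steps by +0.1 kcal/mol to +1.5 kcal/mol; this step, itself counted, lies within that span. Should a further step of the class come up, add 0.9 kcal/mol to its barrier in the gas phase to estimate the one in the conductor-like model of acetonitrile, in most cases within 0.8 kcal/mol (so far does the span reach from its median); such a margin leaves the continuum model's own error aside; with 0.8 kcal/mol of margin on 0.9 kcal/mol, eight cases of ten share the sign of the shift, while its size runs from +0.1 kcal/mol to +1.5 kcal/mol. On the present step 17.6 kcal/mol plus 0.9 kcal/mol comes out at 18.5 kcal/mol; in the conductor-like model of acetonitrile the calculation finds 18.7 kcal/mol, a distance of 0.2 kcal/mol, inside the margin; the barrier in the gas phase, left as it is, lies 1.1 kcal/mol from the value computed in the conductor-like model of acetonitrile.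

How often such an estimate holds was counted on some computed cases of the class; for further cases it may hold less often.

A basis as small as def2-SVP describes oxidised sulfur poorly. This step's gas-phase barrier is better taken from ωB97M-V/def2-TZVP, which on the same geometries gives 27.7 kcal/mol.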